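In the reaction as drawn, `Fc1cccc([C:1]([CH:9]=[C:6]=[O:10])=[O:4])c1.CO[C:5]#[CH:3]>>CO[c:5]1[o:4][c:1](-c2cccc(F)c2)[cH:9][c:6](=[O:10])[cH:3]1`, a fluorophenyl ring, its fluorine meta to the point of attachment, sits on the carbonyl carbon C1, and a methoxy group sits on the alkyne carbon C5. The step drawn here, read from left to right, is a [4+2] cycloaddition of an alpha-oxoketene with an alkyne to a 4H-pyran-4-one. In `[O:10]=[C:6]=[CH:9][C:1](=[O:4])c1cccc(F)c1` a four-atom chain O4, C1, C9, C6 runs from the ketone oxygen to the central carbon of the ketene unit: O4 is double-bonded to C1, C1 is singly bonded to C9, and C9 is double-bonded to C6, which in turn is double-bonded to O10. C9 bears one hydrogen. The alkyne partner, `[CH:3]#[C:5]OC`, offers the two carbons of a triple bond, C5 and C3. C5 bears the methoxy oxygen, and C3 bears one hydrogen. The two ends of the chain meet the two alkyne carbons: O4 bonds to the methoxy-bearing C5, and C6 bonds to the hydrogen-bearing C3. Two bonds form in this way, O4-C5 and C6-C3. Within the former chain, O4-C1 drops to a single bond, C9-C6 drops to a single bond, and C1-C9 rises to a double bond. The triple bond C5-C3 drops to a double bond. What is new in `CO[c:5]1[cH:3][c:6](=[O:10])[cH:9][c:1](-c2cccc(F)c2)[o:4]1` is a six-membered ring with O4 between C1 and C5: C5 now carries the methoxy group and the ring oxygen, C6 is a ring carbonyl carbon with O10 outside the ring, and C1 keeps the fluorophenyl ring. Gas phase, electronic energies, barriers from the separated molecules; the geometries come from B3LYP-D3(BJ)/def2-SVP. This step's barrier reads 9.2 kcal/mol at M06-2X/def2-TZVP and 9.2 kcal/mol at ωB97M-V/def2-TZVP, a move by 0.0 kcal/mol. In its class, 127 steps computed alike, the same change comes to -1.0 kcal/mol in the median and to between -1.6 kcal/mol and -0.3 kcal/mol in eight of ten: this step lies over the upper end of that span. What to allow for on a next step of this class computed alike: 0.7 kcal/mol around the barrier at M06-2X/def2-TZVP with the class's median added, as in eight of ten or more of these steps. For this step the sum is 8.2 kcal/mol and the barrier at ωB97M-V/def2-TZVP 9.2 kcal/mol: 1.0 kcal/mol apart, outside the allowance; with nothing added the two barriers lie 0.0 kcal/mol apart; this step is itself among the 127 steps counted.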